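The bonds to be made in `CCC[N-:8]/[N+:2](C)=[N:5]/C.CC(=O)[C:3]#[CH:1]>>CCC[N:8]1[N:2](C)[N:5](C)[C:3](C(C)=O)=[CH:1]1` are N5-C3 and N8-C1.

As drawn, from left to right, this step is a 1,3-dipolar cycloaddition of an azimine to an alkyne.

What are the two partners? The azimine is a chain of three nitrogens. N8 carries a propyl group and the formal negative charge; N2, the middle atom, carries a methyl group and the formal positive charge; N5 carries a methyl group and is double-bonded to N2. The alkyne has a terminal carbon, C1, which bears hydrogen, and an inner carbon, C3, which bears an acetyl group.

Which end meets which? N5 bonds to the acetyl-bearing C3, and N8 bonds to C1, the carbon with the hydrogen.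

What does the product contain? It is a five-membered ring of N8, N2, N5, C3 and C1, with no formal charges. N5-N2 drops to a single bond, and C3-C1, triple in the alkyne, is a double bond in the ring. Each ring nitrogen has three single bonds.

Barriers are heights above the separated molecules; the barriers told here are electronic energies, all at B3LYP-D3(BJ)/def2-SVP; every structure stays as optimised in the gas phase; a solvent model changes the energy alone.

This step's barrier is 9.3 kcal/mol in the gas phase and 8.8 kcal/mol in a conductor-like polarizable continuum model of acetonitrile: a change of -0.5 kcal/mol.

Looking at all 406 counted steps of this class, the median of the shifts is +3.6 kcal/mol, and +1.4 kcal/mol to +5.9 kcal/mol is the span of eight in ten; this step belongs to those counted and lies below that span.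

As for a further step of this class, add 3.6 kcal/mol to its barrier in the gas phase to estimate the one in the conductor-like model of acetonitrile; the margin that goes with the estimate is 2.3 kcal/mol (so far does the span reach from its median); the margin takes up the spread of the shift: how near a continuum model comes to a real solvent is another matter; more than half of the median shift is margin here (2.3 kcal/mol of 3.6 kcal/mol): the direction carries to a further step, the size much less so.

Carried out on this step, the rule gives 9.3 kcal/mol plus 3.6 kcal/mol, that is 12.9 kcal/mol; computed in the conductor-like model of acetonitrile, the barrier is 8.8 kcal/mol; the two lie 4.1 kcal/mol apart, outside the margin; with nothing added the gap would be 0.5 kcal/mol: on this step the rule does worse than leaving the barrier as it is.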